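The forecaster thought at once of the carbon-sulfur double bond in `C1CCC([C:7]2=[CH:4][CH:8]=[CH:3][CH2:1][S:9]2)C1>>C1CCC([C:7](=[S:9])/[CH:4]=[CH:8]\[CH:3]=[CH2:1])C1`. On the left stands a six-membered ring of C1, C3, C8, C4, C7 and S9, with the cyclopentyl group on C7 and two hydrogens on C1. The ring holds two carbon-carbon double bonds, C4-C7 and C3-C8, and S9 links C7 to the saturated carbon C1. On the right the ring is gone: S9 hangs from C7 as a thiocarbonyl sulfur, and the carbons run on as a chain that ends at the methylene carbon C1. The step drawn here, read from left to right, is a six-electron ring opening of a 2H-thiopyran, in which the bond from sulfur to the saturated ring carbon breaks, to an open-chain thiocarbonyl compound with a cis middle double bond. Bond by bond, the drawing says that S9-C1 breaks, S9-C7 rises to a double bond, C4-C7 drops to a single bond, C8-C4 rises to a double bond, C3-C8 drops to a single bond, and C1-C3 rises to a double bond.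

The forecaster reasoned that a carbon-sulfur double bond is weak beside the carbon-sulfur single bond and the carbon-carbon double bond supposedly traded for it, but miscounted: no carbon-carbon double bond is lost overall, and the net trade is a carbon-sulfur σ bond for a carbon-sulfur π bond. It expected the open thioketone to lie well above the ring. The forecaster concluded that the transition state would be late and would look like the open form. The S9-C1 bond should then be stretched beyond a normal single bond at that point. The forecaster argued that the barrier must exceed the energy of opening the ring. The reorganization of the electrons would add some extra cost on top of that.

Energies take the first place in the calculation: energies are given in electronic energy at B3LYP-D3(BJ)/def2-TZVP//B3LYP-D3(BJ)/def2-SVP in the gas phase and a barrier is counted from the reactant at its lowest located minimum, unless something else is named. For the step as a whole it gives a reaction energy that comes to 15.3 kcal/mol in electronic energy between the reactant and the product, each at its lowest located minimum at B3LYP-D3(BJ)/def2-TZVP//B3LYP-D3(BJ)/def2-SVP in the gas phase. Between the two ends, the path has a single stage. On that path the ring meets a barrier of 26.9 kcal/mol in electronic energy above the reactant at its lowest located minimum at B3LYP-D3(BJ)/def2-TZVP//B3LYP-D3(BJ)/def2-SVP in the gas phase, and the blind forecast of 31.0 kcal/mol for the barrier in electronic energy above the reactant at its lowest located minimum at B3LYP-D3(BJ)/def2-TZVP//B3LYP-D3(BJ)/def2-SVP in the gas phase proved 4.1 kcal/mol too high.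

The bond that breaks is the next thing to look at. The optimised ring has S9-C1 measuring 1.83 Å at the reactant end of the path. The path carries this bond to S9-C1 measuring 2.59 Å at the transition state, and the forecast of 2.40 Å for S9-C1 proved 0.19 Å too short.

For the bond-by-bond reading, charges are IAO charges and bond orders are Wiberg bond orders in the IAO basis, at B3LYP-D3(BJ)/def2-SVP. The breaking bond stands as S9-C1 with a bond order of 0.32 at the transition state, and S9-C1 has covered 74% of the way to its product bond order. The three bonds drawn double on the right appear as S9-C7 with a bond order of 1.54, C1-C3 with a bond order of 1.57 and C8-C4 with a bond order of 1.49. The two bonds drawn single on the right appear as C3-C8 with a bond order of 1.32 and C4-C7 with a bond order of 1.30. The two atoms at the breaking bond start with S9 with a charge of 0.15 e at the reactant end of the path and C1 with a charge of -0.32 e. Next come S9 with a charge of -0.06 e at the transition state and C1 with a charge of -0.21 e. On the look of this transition state, the blind forecast that the transition state would be late holds: this is a late transition state.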